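Notes to self on the ring closure of `Cc1cc(O)c(O)o1`, labelled `C[c:4]1o[c:3](O)[c:1](O)[cH:8]1`. Start with what the drawing shows. The reactant is a five-membered ring holding one oxygen atom. C4 carries the methyl group and is bonded to the ring oxygen and to C8. C8 carries only a hydrogen. C1 carries a hydroxyl group and lies between C8 and C3. C3 carries the second hydroxyl group and is bonded to the ring oxygen as well. So both carbons next to the ring oxygen are substituted, one with methyl, one with hydroxyl.

The product is `C[C:4]12O[C:3]1(O)[C:1](O)=[CH:8]2`. The one new bond is C3-C4, which forms across the ring between the two carbons flanking the oxygen. That gives a bicycle: a three-membered ring made of C3, C4 and the oxygen, joined along the new bond to a four-membered ring made of C4, C8, C1 and C3. In the product drawing C1-C8 is a double bond, while C3 and C4 each have four single bonds. No bond breaks; the whole step is one closure plus a reshuffle of the ring's double bonds.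

Questions to carry forward. How high is the barrier for pulling C3 and C4 onto each other? How far does that number differ from one level to another? What does the product cost relative to the reactant?

Convention, so I do not mix things up afterwards: unless something else is named, an energy here is an electronic energy at B3LYP-D3(BJ)/def2-SVP in the gas phase, and a barrier is counted from the minimum at the reactant end of the path. The saddle point and the minima on both sides were optimised at that level, and every other level is a single point on those structures.

For the closure itself the calculation finds a 92.2 kcal/mol barrier in electronic energy above the minimum at the reactant end of the path at B3LYP-D3(BJ)/def2-SVP in the gas phase. The bicyclic product comes with a reaction energy in electronic energy between the minima at the two ends of the path at B3LYP-D3(BJ)/def2-SVP in the gas phase that comes to 59.6 kcal/mol.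

Now the other levels, one name after another. Leaving the correction term off, I get a 92.6 kcal/mol barrier in electronic energy above the minimum at the reactant end of the path at B3LYP/def2-SVP//B3LYP-D3(BJ)/def2-SVP in the gas phase. Against the geometry's own level, in electronic energy in the gas phase, the change from B3LYP-D3(BJ)/def2-SVP to B3LYP/def2-SVP//B3LYP-D3(BJ)/def2-SVP moves the barrier, counted from the minimum at the reactant end of the path, by 0.4 kcal/mol, which counts as about the same. The product end here has a reaction energy in electronic energy between the minima at the two ends of the path at B3LYP/def2-SVP//B3LYP-D3(BJ)/def2-SVP in the gas phase that comes to 59.5 kcal/mol.

Next level in the list, with the other basis set: the step has a 91.5 kcal/mol barrier in electronic energy above the minimum at the reactant end of the path at M06-2X/def2-TZVP//B3LYP-D3(BJ)/def2-SVP in the gas phase. As for the shift, in electronic energy in the gas phase, the change from B3LYP-D3(BJ)/def2-SVP to M06-2X/def2-TZVP//B3LYP-D3(BJ)/def2-SVP moves the barrier, counted from the minimum at the reactant end of the path, by 0.7 kcal/mol, which counts as about the same. Alongside it stands a reaction energy in electronic energy between the minima at the two ends of the path at M06-2X/def2-TZVP//B3LYP-D3(BJ)/def2-SVP in the gas phase that comes to 56.1 kcal/mol.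

Final level: the computed value is a 90.4 kcal/mol barrier in electronic energy above the minimum at the reactant end of the path at ωB97M-V/def2-TZVP//B3LYP-D3(BJ)/def2-SVP in the gas phase. The two ends of the path are separated by a reaction energy in electronic energy between the minima at the two ends of the path at ωB97M-V/def2-TZVP//B3LYP-D3(BJ)/def2-SVP in the gas phase that comes to 54.1 kcal/mol. For the barrier against the geometry's own level, in electronic energy in the gas phase, the change from B3LYP-D3(BJ)/def2-SVP to ωB97M-V/def2-TZVP//B3LYP-D3(BJ)/def2-SVP lowers the barrier, counted from the minimum at the reactant end of the path, by 1.7 kcal/mol.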